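Look at `C[C@H:4]([C:5]#[N:3])[CH2:7][CH2:6]O` with me and start from what is drawn. C4 carries a methyl group, a hydrogen and the cyano group, whose carbon is C5 and whose nitrogen is N3. C4 is also joined to the methylene carbon C7, and C7 is joined to C6, which bears the hydroxyl group and the hydrogen H6.

What has to happen to reach `C[CH:4]=[C:5]=[NH:3]` and `[CH2:7]=[CH:6]O`? Read the two sides against each other. C6-H6 breaks and N3-H6 forms, so H6 leaves the carbon that bears the hydroxyl group and ends on the nitrogen. C4-C7 breaks, and that cuts the chain into two molecules. C7-C6 rises to a double bond in the fragment that keeps the hydroxyl group. C4-C5 rises to a double bond. The triple bond C5-N3 is drawn as a double bond on the product side.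

Which atoms take part? N3, C5, C4, C7, C6 and H6, and at the saddle point these reacting atoms form a ring of six.

Now you need a height for this saddle point, and a height always comes with a convention. Ours is this: unless something else is named, an energy here is an electronic energy at B3LYP-D3(BJ)/def2-SVP in the gas phase, and a barrier is counted from the minimum at the reactant end of the path. The saddle point and the minima on both sides of it were optimised at B3LYP-D3(BJ)/def2-SVP, and every other level named below is a single point on those structures.

How high is the barrier, and what does each of the other levels make of it? Here is the answer for this one step: with the saddle point and the minima on both sides kept as optimised at B3LYP-D3(BJ)/def2-SVP, the barrier in electronic energy above the minimum at the reactant end of the path in the gas phase comes to 65.4 kcal/mol at B3LYP-D3(BJ)/def2-SVP, 66.2 kcal/mol at B3LYP/def2-SVP and 72.6 kcal/mol at M06-2X/def2-TZVP.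

What belongs to the dispersion term alone? In the calculation, at B3LYP-D3(BJ)/def2-SVP, in electronic energy, the D3(BJ) dispersion term moves the barrier, counted from the minimum at the reactant end of the path, by 0.8 kcal/mol, which counts as about the same.

And the change to the third level? The computed shift is plain: going from B3LYP-D3(BJ)/def2-SVP to M06-2X/def2-TZVP//B3LYP-D3(BJ)/def2-SVP, in electronic energy in the gas phase, raises the barrier, counted from the minimum at the reactant end of the path, by 7.2 kcal/mol.

Where do the two products lie? At the geometry's own level the step has a reaction energy of 38.4 kcal/mol in electronic energy between the minima at the two ends of the path at B3LYP-D3(BJ)/def2-SVP in the gas phase. Next comes a reaction energy of 36.0 kcal/mol in electronic energy between the minima at the two ends of the path at B3LYP/def2-SVP//B3LYP-D3(BJ)/def2-SVP in the gas phase. The last entry for this step is a reaction energy of 43.3 kcal/mol in electronic energy between the minima at the two ends of the path at M06-2X/def2-TZVP//B3LYP-D3(BJ)/def2-SVP in the gas phase.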